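The exam question: for the step `c1ccc([C:1]2=[N:7][C@@H:2](C3CC3)[CH2:8]2)cc1>>c1ccc([C:1](/[N:7]=[CH:2]/C2CC2)=[CH2:8])cc1`, how large is the barrier at each level of theory applied to a single set of optimised structures?

The bond to be broken is C8-C2. C8-C1 rises to a double bond, N7-C2 rises to a double bond, and C1-N7 drops to a single bond. Reading the drawing, the reactant is a four-membered ring of C1, N7, C2 and C8, with a phenyl group on C1 and a cyclopropyl group on C2. The product is an open chain in which C8 has become a methylene end, while the phenyl group stays on C1 and the cyclopropyl group stays on C2. As drawn, from left to right, this step is a four-electron ring opening of a 1-azetine.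

The saddle point and the minima on both sides were optimised at B3LYP-D3(BJ)/def2-SVP, and every other level is a single point on those structures. Two questions are open. What does each of the other levels do to the barrier? And what reaction energy does each level give?

What follows is electronic energy at B3LYP-D3(BJ)/def2-SVP in the gas phase wherever nothing else is named, with each barrier counted from the reactant at its lowest located minimum.

The shifts come first. One level keeps the method of the geometry and changes the basis set. In electronic energy in the gas phase, the change from B3LYP-D3(BJ)/def2-SVP to B3LYP-D3(BJ)/def2-TZVP//B3LYP-D3(BJ)/def2-SVP lowers the barrier, counted from the reactant at its lowest located minimum, by 1.5 kcal/mol. Another level changes the method and keeps the basis set. In electronic energy in the gas phase, the change from B3LYP-D3(BJ)/def2-SVP to PBE0-D3(BJ)/def2-SVP//B3LYP-D3(BJ)/def2-SVP raises the barrier, counted from the reactant at its lowest located minimum, by 3.0 kcal/mol. The remaining two levels change both method and basis set. For the first of them, in electronic energy in the gas phase, the change from B3LYP-D3(BJ)/def2-SVP to M06-2X/def2-TZVP//B3LYP-D3(BJ)/def2-SVP raises the barrier, counted from the reactant at its lowest located minimum, by 2.2 kcal/mol. For the second, in electronic energy in the gas phase, the change from B3LYP-D3(BJ)/def2-SVP to ωB97X-D/def2-TZVP//B3LYP-D3(BJ)/def2-SVP raises the barrier, counted from the reactant at its lowest located minimum, by 3.9 kcal/mol.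

Now the barriers themselves, in the same sequence of levels, with the geometry's own level in front. The saddle point as optimised stands at a barrier in electronic energy above the reactant at its lowest located minimum at B3LYP-D3(BJ)/def2-SVP in the gas phase that comes to 30.1 kcal/mol. The change of basis set alone brings a barrier in electronic energy above the reactant at its lowest located minimum at B3LYP-D3(BJ)/def2-TZVP//B3LYP-D3(BJ)/def2-SVP in the gas phase that comes to 28.5 kcal/mol. The change of method alone brings a barrier in electronic energy above the reactant at its lowest located minimum at PBE0-D3(BJ)/def2-SVP//B3LYP-D3(BJ)/def2-SVP in the gas phase that comes to 33.0 kcal/mol. The two levels that change both bring a barrier in electronic energy above the reactant at its lowest located minimum at M06-2X/def2-TZVP//B3LYP-D3(BJ)/def2-SVP in the gas phase that comes to 32.3 kcal/mol and a barrier in electronic energy above the reactant at its lowest located minimum at ωB97X-D/def2-TZVP//B3LYP-D3(BJ)/def2-SVP in the gas phase that comes to 34.0 kcal/mol.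

The second question concerns the two ends of the step, taken in the same sequence. Between reactant and product, the calculation finds a reaction energy of -6.3 kcal/mol in electronic energy between the separate, relaxed molecules of the two sides at B3LYP-D3(BJ)/def2-SVP in the gas phase. The change of basis set brings a reaction energy of -7.7 kcal/mol in electronic energy between the separate, relaxed molecules of the two sides at B3LYP-D3(BJ)/def2-TZVP//B3LYP-D3(BJ)/def2-SVP in the gas phase, and the change of method brings a reaction energy of -0.9 kcal/mol in electronic energy between the separate, relaxed molecules of the two sides at PBE0-D3(BJ)/def2-SVP//B3LYP-D3(BJ)/def2-SVP in the gas phase. The two levels that change both bring a reaction energy of -4.1 kcal/mol in electronic energy between the separate, relaxed molecules of the two sides at M06-2X/def2-TZVP//B3LYP-D3(BJ)/def2-SVP in the gas phase and a reaction energy of -1.5 kcal/mol in electronic energy between the separate, relaxed molecules of the two sides at ωB97X-D/def2-TZVP//B3LYP-D3(BJ)/def2-SVP in the gas phase.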